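At the reactant end of the path lies the ether `C=CCOc1cccc(C(=O)C(F)(F)F)c1`, and the change as drawn is `O=C(C(F)(F)F)[c:5]1ccc[c:2]([O:6][CH2:3][CH:10]=[CH2:1])[cH:7]1>>O=C(C(F)(F)F)[C:5]1=CC=C[C:2](=[O:6])[C@H:7]1[CH2:1][CH:10]=[CH2:3]`. In the ether, a benzene ring carries the oxygen O6 on C2 and a trifluoroacetyl group on C5, and the ring carbon C7, bearing a hydrogen, lies between C2 and C5. O6 is joined to the methylene carbon C3, C3 to C10, and C10 by a double bond to the terminal carbon C1. As drawn, from left to right, this step is a Claisen-type [3,3]-sigmatropic rearrangement of an allyl vinyl or allyl aryl ether, sulfide or amine. In the product `[CH2:3]=[CH:10][CH2:1][C@@H:7]1[C:2](=[O:6])C=CC=[C:5]1C(=O)C(F)(F)F`, C7 carries a hydrogen and the allyl chain, attached through C1, and the chain ends in the double bond between C10 and C3. The trifluoroacetyl group stays on C5 on both sides of the arrow. Of the bonds in play, C7-C1 forms and O6-C3 breaks. C2-O6 rises to a double bond, C3-C10 rises to a double bond, and C10-C1 drops to a single bond. In the ring, C7-C2 drops to a single bond and C5-C7 drops to a single bond.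

Throughout, unless something else is named, an energy here is an electronic energy at B3LYP-D3(BJ)/def2-SVP in the gas phase and a barrier is counted from the minimum at the reactant end of the path. Likewise, the charges are IAO charges and the bond orders are of Wiberg's kind, in the IAO basis. Where does the transition state lie on this path? 56% of the stretch of the path in which the bonds change lies before the transition state. The atoms to look at are C1 and C7 on one side, C3 and O6 on the other. 56% into the stretch of the path in which the bonds change, the electronic energy at B3LYP-D3(BJ)/def2-SVP in the gas phase stands at 36.5 kcal/mol above the minimum at the reactant end of the path; C7-C1 is 2.24 Å long (bond order 0.35), O6-C3 is 2.18 Å long (0.26). At the saddle point, the ring of C7, C2, O6, C3, C10 and C1 lies roughly as in the boat form of cyclohexane. The climb to this saddle point comes out as a 36.5 kcal/mol barrier in electronic energy above the minimum at the reactant end of the path at B3LYP-D3(BJ)/def2-SVP in the gas phase. Beside it stands a 43.6 kcal/mol barrier in electronic energy above the minimum at the reactant end of the path at ωB97M-V/def2-TZVP//B3LYP-D3(BJ)/def2-SVP in the gas phase.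

How far have C7-C1 and O6-C3 come at the transition state? At the transition state the two forming and breaking bonds stand, on average, at 55% of their change in bond order; under 40% counts as early and over 60% as late, so it is central; the per cent of the stretch measures something else, the place on the way. Which of the two is further along there? At the transition state, O6-C3 is further along than C7-C1. Do C7-C1 and O6-C3 change together along the path, or one after the other? Along the path C7-C1 lags behind O6-C3. In the calculation, O6-C3 has made half of its change by 38% of the stretch of the path in which the bonds change, and C7-C1 has made half of its change by 65% of that stretch. Along the path the bonds change in one stage.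

The atoms to look at next are again C1 and C7, and C3 and O6. 98% into the stretch of the path in which the bonds change, the electronic energy at B3LYP-D3(BJ)/def2-SVP in the gas phase stands at 23.6 kcal/mol above the minimum at the reactant end of the path; C7-C1 is 1.70 Å long (bond order 0.85), O6-C3 is 2.51 Å long (0.03). At 98% of that stretch the path is not yet at its end: the energy there lies 11.0 kcal/mol above the minimum at the product end of the path. The calculation arrives at a reaction energy that comes to 12.6 kcal/mol in electronic energy between the minima at the two ends of the path at B3LYP-D3(BJ)/def2-SVP in the gas phase.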